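Look at what the forecaster had to work with. It could see the structures, the bonds that change, the level and the medium, and it could see no number from the calculation. Here is the step as drawn: `C[N:6]([Cl:9])[B-:7]1([c:8]2cccc(C(F)(F)F)c2)OCCO1>>C[N:6]([B:7]1OCCO1)[c:8]1cccc(C(F)(F)F)c1.[Cl-:9]`. The step drawn here, read from left to right, is a shift of carbon from boron to nitrogen with loss of chloride.

Read the left side with me. Boron B7 bears a formal negative charge and four bonds: one to C8 of the aryl ring, one to N6 and two to the oxygens of its own ring. N6 carries a methyl group and Cl9. The trifluoromethyl group stands meta to C8. On the right, B7 is neutral with three bonds, N6 carries the aryl ring, and chloride stands apart. Which bonds change? C8-N6 forms, C8-B7 breaks and N6-Cl9 breaks.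

How high should the barrier be? The forecaster reasoned that the anionic boron centre was a strong internal nucleophile and that chloride was a good leaving group. It thought the trifluoromethyl group would make the ring a poorer migrating group, which would raise the barrier. It expected the continuum to stabilise the departing chloride and to keep the barrier down. The forecaster inferred a value for the barrier from these points.

And what should you expect the transition state to look like? The forecaster reasoned that a strong nucleophile and a good leaving group would give a balanced structure. It expected C8-B7 to be stretched but unbroken. It expected N6-Cl9 to be elongated as well. The forecaster concluded that the migration and the departure of chloride would be equally far along, which would put the transition state at the centre of the path.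

Now turn to the calculation. Unless the sentence names something else, read every energy as free energy (low modes after Grimme, 1 atm) at ωB97M-V/def2-TZVP on geometries from B3LYP-D3(BJ)/ma-def2-SVP (with p functions on hydrogen) in a conductor-like polarizable continuum model of tetrahydrofuran and every barrier as measured from the minimum at the reactant end of the path; the geometries were optimised in that medium too.

So how high is the climb? The computed profile has a barrier that comes to 20.7 kcal/mol above the minimum at the reactant end of the path, in free energy (low modes after Grimme, 1 atm) at ωB97M-V/def2-TZVP//B3LYP-D3(BJ)/ma-def2-SVP (with p functions on hydrogen) in a conductor-like polarizable continuum model of tetrahydrofuran. The blind forecast of 14.0 kcal/mol for the barrier in free energy (low modes after Grimme, 1 atm) above the minimum at the reactant end of the path at ωB97M-V/def2-TZVP//B3LYP-D3(BJ)/ma-def2-SVP (with p functions on hydrogen) in a conductor-like polarizable continuum model of tetrahydrofuran was 6.7 kcal/mol too low. What lies at the far end of the path? There you meet a -64.3 kcal/mol reaction energy between the minima at the two ends of the path, in free energy (low modes after Grimme, 1 atm) at ωB97M-V/def2-TZVP//B3LYP-D3(BJ)/ma-def2-SVP (with p functions on hydrogen) in a conductor-like polarizable continuum model of tetrahydrofuran. The path has a single stage.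

Next, the geometry, bond by bond. On the boron side, the optimised structures have C8-B7 measuring 1.64 Å at the reactant end of the path and then C8-B7 measuring 1.74 Å at the transition state. The forecast of 1.95 Å for C8-B7 was 0.21 Å too long. Move over to the chlorine, and you find N6-Cl9 measuring 1.82 Å at the reactant end of the path and then N6-Cl9 measuring 2.41 Å at the transition state. The forecast of 2.25 Å for N6-Cl9 was 0.16 Å too short. The third bond shows C8-N6 measuring 2.17 Å, set against C8-N6 measuring 1.40 Å at the product end of the path.

Where does the electron count stand? By bond order is meant the Wiberg bond order in the IAO basis, by charge the IAO charge, at B3LYP-D3(BJ)/ma-def2-SVP (with p functions on hydrogen). Watch the chlorine: the calculation has Cl9 with a charge of -0.12 e at the reactant end of the path, and then Cl9 with a charge of -0.65 e at the transition state. Its neighbour appears as N6 with a charge of -0.35 e at the reactant end of the path, and then N6 with a charge of -0.21 e at the transition state.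

How far has each bond come? The transition state carries a bond order of 0.28 for C8-N6, a bond order of 0.61 for C8-B7 and a bond order of 0.37 for N6-Cl9. C8-N6 has covered 24% of the way to its product bond order. C8-B7 has covered 29% of the way to its product bond order. N6-Cl9 has covered 59% of the way to its product bond order. The departure of chloride is thus ahead of the migration, against the forecast that the two would be equally far along. On average the three forming and breaking bonds stand at 37% of their change in bond order, and the calculation adds a synchronicity of 0.70 at the transition state.

And the overall position of the transition state on the path? The blind forecast that the transition state would be central does not hold: the transition state is early.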